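`COC(=O)[CH:5]=[N+:4]=[N-:9].Brc1ccc(C[C:1]#[CH:8])cc1`

The question is how high the barrier of this step stands and where its transition state lies on the path from the reactant end to the product end.

Two bonds have to be made, C5-C1 and N9-C8, in the reaction `COC(=O)[CH:5]=[N+:4]=[N-:9].Brc1ccc(C[C:1]#[CH:8])cc1>>COC(=O)[C@@H:5]1[N:4]=[N:9][CH:8]=[C:1]1Cc1ccc(Br)cc1`. As drawn, no bond is broken outright. As drawn, from left to right, this step is a 1,3-dipolar cycloaddition of a diazo compound to an alkyne.

In the diazo compound, C5 carries one hydrogen and the ester group and is double-bonded to N4, which bears the formal plus charge; N4 is double-bonded in turn to N9, which bears the formal minus charge. In the alkyne, C1 carries the methylene group that leads to the bromophenyl ring, and C8 carries one hydrogen. C5 meets C1 and N9 meets C8, so the atoms C5, N4, N9, C8 and C1 close a ring of five atoms. C5-N4 drops to a single bond and C1-C8 drops to a double bond, while N4-N9 is drawn double on both sides. The formal charges on N4 and N9 are gone in the drawn product, where C5 still holds the ester group and one hydrogen.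

Now to the path. The setting, unless another is named: electronic energy, B3LYP-D3(BJ)/def2-SVP, the gas phase, with a barrier measured from the complex of the two partners. The bond orders are of Wiberg's kind, in the IAO basis.

Look at the atom pairs C5 and C1, N9 and C8: once 3% of the stretch of the path in which the bonds change lies behind, the electronic energy at B3LYP-D3(BJ)/def2-SVP in the gas phase has come to 14.2 kcal/mol above the complex of the two partners; C5-C1 measures 2.60 Å (bond order 0.06), N9-C8 measures 2.51 Å (0.06).

Where does the transition state lie? 34% of the stretch of the path in which the bonds change lies before the transition state.

How high does it stand? The calculation gives a 23.9 kcal/mol barrier in electronic energy above the complex of the two partners at B3LYP-D3(BJ)/def2-SVP in the gas phase. Beside it stands a 26.0 kcal/mol barrier in electronic energy above the complex of the two partners at ωB97M-V/def2-TZVP//B3LYP-D3(BJ)/def2-SVP in the gas phase.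

How far have the two forming bonds come there in bond order? The two forming bonds have made 29% of their change in bond order at the transition state, on average: by that measure (under 40% early, over 60% late) it is early; where it lies on the way, in per cent of the stretch, is another measure. The path runs in one stage.

Look again at C5-C1 and N9-C8: once 74% of the stretch of the path in which the bonds change lies behind, the electronic energy at B3LYP-D3(BJ)/def2-SVP in the gas phase has come to 4.7 kcal/mol below the complex of the two partners; C5-C1 measures 1.76 Å (bond order 0.83), N9-C8 measures 1.83 Å (0.81).

From the point at 74% of that stretch the energy has 33.3 kcal/mol yet to fall to the minimum at the product end of the path. The step as drawn has a -38.0 kcal/mol reaction energy in electronic energy between the minima at the two ends of the path at B3LYP-D3(BJ)/def2-SVP in the gas phase.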